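`[CH:2]#[N+:7][NH-:6].CO/[CH:5]=[CH:4]\C`

The ring of the reacting atoms at the saddle point has five members: C2, N7, N6, C5 and C4. The reaction that assembles them is drawn as `[CH:2]#[N+:7][NH-:6].CO/[CH:5]=[CH:4]\C>>CO[C@H:5]1[NH:6][N:7]=[CH:2][C@H:4]1C`.

What does each partner bring? The partner `[CH:2]#[N+:7][NH-:6]` is a chain of three heavy atoms. C2 is a carbon with one hydrogen, joined by a triple bond to N7, which bears the positive formal charge. N7 is singly bonded to N6, which bears the negative formal charge and one hydrogen. The partner `C/[CH:4]=[CH:5]\OC` is an alkene with a double bond between C5 and C4. C5 carries a methoxy group and C4 a methyl group, and the two groups are drawn cis.

Which atoms end up joined? The two ends of the chain are C2 and N6, and the two alkene carbons are C4 and C5. In the product `CO[C@H:5]1[NH:6][N:7]=[CH:2][C@H:4]1C`, C2 is bonded to C4 and N6 is bonded to C5. So two bonds form in this step, C2-C4 and N6-C5, and the chain adds across the alkene with its carbon end on the methyl-bearing carbon and its nitrogen end on the methoxy-bearing carbon.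

What becomes of the multiple bonds? C4-C5 drops to a single bond. C2-N7 is drawn triple in the reactant and double in the product, so it drops to a double bond.

Does any hydrogen change its place? The structures show none doing so: C2, C4, C5 and N6 each carry their own hydrogen on both sides of the arrow. The methoxy and methyl groups also stay on the carbons that carried them.

What does the product look like as drawn? It is a neutral ring of three carbons and two nitrogens, and the formal charges of the chain are gone. The methoxy-bearing C5 stands next to N6, and the methyl-bearing C4 stands next to C2.

Each number in a solvent rests on single points at the gas-phase geometries, in electronic energy at B3LYP-D3(BJ)/def2-SVP, and is set against the gas phase; the barrier is counted from the complex of the two partners; up to 0.5 kcal/mol counts as about the same.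

For this step the calculation gives a barrier of 8.8 kcal/mol in the gas phase.

Acetonitrile raises the barrier by 0.9 kcal/mol in the conductor-like model and raises it by 0.4 kcal/mol in SMD: the second counts as about the same as in the gas phase.

Toluene raises the barrier by 0.5 kcal/mol in the conductor-like model and leaves it unchanged to the tenth of a kcal/mol in SMD: both count as about the same as in the gas phase.

In the conductor-like model the barrier comes out about the same in acetonitrile and in toluene: 0.4 kcal/mol apart.

Charges are IAO charges.

The labelled atoms are C2, N7 and N6 of the chain and C4 and C5 of the alkene, and at them C2-C4 and N6-C5 form, C2-N7 drops to a double bond and C4-C5 drops to a single bond.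

Signs aside, the labelled atoms bear about as much charge at the transition state as at the reactant end of the path.

Of every 100 steps computed alike whose labelled atoms bear about as much charge, signs aside, at the transition state, acetonitrile in the conductor-like model lowers the barrier in 51, leaves it about the same in 33 and raises it in 16: this step is one of the 16 with the higher barrier; in SMD acetonitrile leaves this step's barrier about the same.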